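Problem. A methyl group changes its place within one molecule: `C/[CH:5]=[CH:8]\[NH:6][O:9][CH3:3]>>C[CH:5](/[CH:8]=[NH+:6]\[O-:9])[CH3:3]`. Unless something else is named, an energy here is an electronic energy at B3LYP-D3/TZVP in the gas phase, and a barrier is counted from the reactant as the data set optimised it on its own. The RGD1 data set reports no path followed from this saddle point at a DFT level; it assigned the saddle point to this reaction with a trained classifier; the energies, at B3LYP-D3/TZVP, are the set's own, and the bond orders and charges are ours, at B3LYP-D3(BJ)/def2-SVP on the set's geometries. How high is the barrier, and where between reactant and product does the transition state stand?

Solution. Read the reactant `C/[CH:5]=[CH:8]\[NH:6][O:9][CH3:3]`. The methyl carbon C3 sits on oxygen O9, O9 is bonded to nitrogen N6, N6 to the alkene carbon C8, and C8 is doubly bonded to C5, which also carries a methyl group of its own. Now read the product `C[CH:5]([CH3:3])/[CH:8]=[NH+:6]\[O-:9]`. C3 is bonded to C5, the double bond is drawn between C8 and N6, and the nitrogen and oxygen carry formal positive and negative charges. So two bonds are exchanged: C3-C5 forms and C3-O9 breaks. Between them, C8-C5 drops to a single bond and N6-C8 rises to a double bond. Counting round C3, O9, N6, C8 and C5 gives a ring of five reacting atoms at the saddle point.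

What does the methyl carbon look like there, held between the oxygen and the carbon? The calculation gives lengths of 2.51 Å for C3-C5 and 2.19 Å for C3-O9 at the transition state. To put this in terms of bonding a definition is needed: the bond orders are of Wiberg's kind, in the IAO basis and the charges are IAO charges, at B3LYP-D3(BJ)/def2-SVP on the data set's geometries. For the two bonds to the methyl carbon the calculation gives a bond order of 0.38 for C3-C5 at the transition state and a bond order of 0.45 for C3-O9. How far has each come in its change? On the new bond, C3-C5 has made 37% of its change in bond order, and on the old one, C3-O9 has made 54% of its change in bond order.

What of the chain that links the two ends? The calculation finds a bond order of 1.50 for C8-C5, a bond order of 1.29 for N6-C8 and a bond order of 1.20 for N6-O9. Do all these changes keep pace with one another? The calculation gives a synchronicity of 0.81 at the transition state.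

Where does that place the saddle point between the two sides? The calculation's measure is this: on average the two forming and breaking bonds stand at 46% of their change in bond order at the transition state, and this is a central transition state.

What does it cost to hold a methyl group between two atoms like this? The calculation gives a barrier in electronic energy at B3LYP-D3/TZVP in the gas phase (above the reactant as the data set optimised it on its own) that comes to 55.0 kcal/mol. And what does the exchange of bonds return? The calculation gives a reaction energy of -12.5 kcal/mol in electronic energy at B3LYP-D3/TZVP in the gas phase (between the molecules of the two sides, each as the data set optimised it on its own). For the way back it gives a reverse barrier of 67.5 kcal/mol in electronic energy at B3LYP-D3/TZVP in the gas phase (above the product as the data set optimised it on its own).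

The answer: a barrier of 55.0 kcal/mol in electronic energy at B3LYP-D3/TZVP in the gas phase (above the reactant as the data set optimised it on its own); a central transition state.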